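`C[C@@H:1]1[S:6][CH:8]=[C:2]1c1ccoc1`

A methyl group sits on C1 and a furyl group on C2, the two neighbouring carbons of the ring in `C[C@@H:1]1[S:6][CH:8]=[C:2]1c1ccoc1`. That ring has four members, one sulfur and three carbons. C8 carries a single hydrogen and lies between S6 and C2, with a double bond to C2, and S6 closes the ring through its bond to C1. The step as drawn is `C[C@@H:1]1[S:6][CH:8]=[C:2]1c1ccoc1>>C/[CH:1]=[C:2](\c1ccoc1)[CH:8]=[S:6]`. The step drawn here, read from left to right, is a four-electron ring opening of a 2H-thiete. S6-C1 breaks, S6-C8 rises to a double bond, C2-C1 rises to a double bond, and C8-C2 drops to a single bond. The product `C/[CH:1]=[C:2](/[CH:8]=[S:6])c1ccoc1` keeps the furyl group on C2 and carries the sulfur as a terminal double bond on C8.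

From the structures one would expect the energy held in the four-membered ring to be released on opening, and that release should lower both the barrier and the reaction energy. The forecaster reasoned that the new carbon-sulfur pi bond would be weak. The forecaster expected the furyl group to join a conjugated array with the new double bond, and that array should stabilise both the transition state and the product. The forecaster concluded that ring release and conjugation would outweigh the weak carbon-sulfur double bond, so the reaction should run downhill.

The first question for the calculation is how high the saddle point lies. From here on, energies are given in electronic energy at ωB97M-V/def2-TZVP//B3LYP-D3(BJ)/def2-SVP in the gas phase, unless something else is named, and a barrier is counted from the reactant at its lowest located minimum. The calculation arrives at a barrier of 28.0 kcal/mol in electronic energy above the reactant at its lowest located minimum at ωB97M-V/def2-TZVP//B3LYP-D3(BJ)/def2-SVP in the gas phase. The blind forecast of 27.0 kcal/mol for the barrier in electronic energy above the reactant at its lowest located minimum at ωB97M-V/def2-TZVP//B3LYP-D3(BJ)/def2-SVP in the gas phase lies 1.0 kcal/mol under the calculated value and counts as a hit.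

The same saddle point can be quoted in other kinds of energy. With zero-point energy included, the step stands at a barrier of 26.6 kcal/mol in electronic energy with zero-point energy above the reactant at its lowest located minimum at ωB97M-V/def2-TZVP//B3LYP-D3(BJ)/def2-SVP in the gas phase. The enthalpy of activation is the difference in enthalpy between the saddle point and the reactant. Next comes a barrier of 26.6 kcal/mol in enthalpy above the reactant at its lowest located minimum at ωB97M-V/def2-TZVP//B3LYP-D3(BJ)/def2-SVP in the gas phase. Passing to free energy, the calculation has a barrier of 26.4 kcal/mol in free energy (harmonic, 1 atm) above the reactant at its lowest located minimum at ωB97M-V/def2-TZVP//B3LYP-D3(BJ)/def2-SVP in the gas phase. The treatment of the low modes gives a barrier of 26.4 kcal/mol in free energy (low modes after Grimme, 1 atm) above the reactant at its lowest located minimum at ωB97M-V/def2-TZVP//B3LYP-D3(BJ)/def2-SVP in the gas phase. At the other standard state, the harmonic treatment has a barrier of 26.4 kcal/mol in free energy (harmonic, 1 M) above the reactant at its lowest located minimum at ωB97M-V/def2-TZVP//B3LYP-D3(BJ)/def2-SVP in the gas phase. The Grimme treatment there has a barrier of 26.4 kcal/mol in free energy (low modes after Grimme, 1 M) above the reactant at its lowest located minimum at ωB97M-V/def2-TZVP//B3LYP-D3(BJ)/def2-SVP in the gas phase.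

The geometries can also stay fixed while the method changes. With the saddle point and the minima on both sides kept as optimised at B3LYP-D3(BJ)/def2-SVP, the barrier in electronic energy above the reactant at its lowest located minimum in the gas phase comes to 22.7 kcal/mol at B3LYP-D3(BJ)/def2-SVP, 22.6 kcal/mol at B3LYP-D3(BJ)/def2-TZVP, 27.1 kcal/mol at ωB97X-D/6-311+G(d,p), 28.3 kcal/mol at ωB97X-D/def2-TZVP and 28.0 kcal/mol at ωB97M-V/def2-TZVP. Each of these can be set against the level of the geometry itself. Going from B3LYP-D3(BJ)/def2-SVP to B3LYP-D3(BJ)/def2-TZVP//B3LYP-D3(BJ)/def2-SVP, in electronic energy in the gas phase, moves the barrier, counted from the reactant at its lowest located minimum, by 0.1 kcal/mol, which counts as about the same. Going from B3LYP-D3(BJ)/def2-SVP to ωB97X-D/6-311+G(d,p)//B3LYP-D3(BJ)/def2-SVP, in electronic energy in the gas phase, raises the barrier, counted from the reactant at its lowest located minimum, by 4.4 kcal/mol. Going from B3LYP-D3(BJ)/def2-SVP to ωB97X-D/def2-TZVP//B3LYP-D3(BJ)/def2-SVP, in electronic energy in the gas phase, raises the barrier, counted from the reactant at its lowest located minimum, by 5.6 kcal/mol.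

What remains is where the step leads. The step ends on a reaction energy of 0.6 kcal/mol in electronic energy between the minima at the two ends of the path at ωB97M-V/def2-TZVP//B3LYP-D3(BJ)/def2-SVP in the gas phase. The calculation also offers a reaction energy of -3.9 kcal/mol in electronic energy between the minima at the two ends of the path at B3LYP-D3(BJ)/def2-SVP in the gas phase. It further yields a reaction energy of 0.0 kcal/mol in electronic energy between the separate, relaxed molecules of the two sides at ωB97M-V/def2-TZVP//B3LYP-D3(BJ)/def2-SVP in the gas phase. The blind forecast of -8.0 kcal/mol for the reaction energy in electronic energy between the separate, relaxed molecules of the two sides at ωB97M-V/def2-TZVP//B3LYP-D3(BJ)/def2-SVP in the gas phase lies 8.0 kcal/mol under the calculated value.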